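In the diene `[CH2:1]=[CH:2][C:4](=[CH2:3])Cl` a chlorine sits on the inner carbon C4, while the two ends of the four-carbon chain, C1 and C3, are plain methylene groups. In the partner `O=C/[CH:7]=[CH:9]/Cl` the double bond C9-C7 bears an aldehyde group on C7 and a chlorine on C9. Two bonds form, C1-C9 and C3-C7, so a ring closes. In the product `O=C[C@@H:7]1[CH2:3][C:4](Cl)=[CH:2][CH2:1][C@H:9]1Cl` the aldehyde-bearing carbon and the chlorine-bearing carbon are neighbours in a ring of six carbons. As drawn, C2-C4 rises to a double bond, whereas C1-C2, C4-C3 and C9-C7 each drop to a single bond. At the transition state the reacting atoms form a ring of six atoms, in the endo arrangement, with the aldehyde's carbonyl group s-cis to the double bond C9-C7.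

The forecaster reasoned that the chlorine on C4 makes the diene an ordinary donor at its ends. It reasoned that the aldehyde pulls electron density out of the double bond of the partner, and that the chlorine on C9 dampens this pull. The forecaster judged the pairing of the two chlorine-bearing positions to be other than the one the diene's chlorine would choose, so the barrier was expected to lie somewhat above the best case for an addition of this kind. For the reaction energy the forecaster argued that two pi bonds are traded for two sigma bonds. It mistakenly thought that the changes in conjugation roughly cancel, when in fact both partners lose conjugation and the product gains none; it also thought that the two adjacent substituents on the new ring would temper the release of energy.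

A convention comes before any number: energies are given in electronic energy at ωB97M-V/def2-TZVP//B3LYP-D3(BJ)/def2-SVP in the gas phase, unless something else is named, and a barrier is counted from the separated molecules. For the climb to the saddle point the calculation gives an 18.2 kcal/mol barrier in electronic energy above the separated molecules at ωB97M-V/def2-TZVP//B3LYP-D3(BJ)/def2-SVP in the gas phase. On the height of that climb, the blind forecast of 20.0 kcal/mol for the barrier in electronic energy above the separated molecules at ωB97M-V/def2-TZVP//B3LYP-D3(BJ)/def2-SVP in the gas phase was 1.8 kcal/mol too high, which counts as a hit. The product side is reached with a reaction energy in electronic energy between the separate, relaxed molecules of the two sides at ωB97M-V/def2-TZVP//B3LYP-D3(BJ)/def2-SVP in the gas phase that comes to -48.3 kcal/mol. The blind forecast of -36.0 kcal/mol for the reaction energy in electronic energy between the separate, relaxed molecules of the two sides at ωB97M-V/def2-TZVP//B3LYP-D3(BJ)/def2-SVP in the gas phase was 12.3 kcal/mol too high.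

From where is the barrier counted? A second starting point for the count brings an 18.9 kcal/mol barrier in electronic energy above the complex of the two partners at ωB97M-V/def2-TZVP//B3LYP-D3(BJ)/def2-SVP in the gas phase. At the level of the geometries, counted from the complex of the two partners the barrier in electronic energy at B3LYP-D3(BJ)/def2-SVP in the gas phase is 2.8 kcal/mol higher than counted from the separated molecules. One caution: in a basis of this size each partner borrows the other's basis functions once the two are close, which lowers the complex and the transition state by a few kcal/mol against the separated molecules (basis-set superposition).

The level of theory is the next setting to vary: keeping the structures of the saddle point and of the minima on both sides as B3LYP-D3(BJ)/def2-SVP gave them, the barrier in electronic energy above the separated molecules in the gas phase is 11.4 kcal/mol at B3LYP-D3(BJ)/def2-SVP, 21.8 kcal/mol at B3LYP/6-31G(d), 11.0 kcal/mol at B3LYP-D3(BJ)/6-31G(d), 15.9 kcal/mol at ωB97X-D/def2-SVP and 18.2 kcal/mol at ωB97M-V/def2-TZVP. Against the geometry's own level, in electronic energy in the gas phase, the change from B3LYP-D3(BJ)/def2-SVP to B3LYP/6-31G(d)//B3LYP-D3(BJ)/def2-SVP raises the barrier, counted from the separated molecules, by 10.4 kcal/mol. With the other functional in the same basis, in electronic energy in the gas phase, the change from B3LYP-D3(BJ)/def2-SVP to ωB97X-D/def2-SVP//B3LYP-D3(BJ)/def2-SVP raises the barrier, counted from the separated molecules, by 4.5 kcal/mol.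

The medium comes at the end. For the polar solvent, going from the gas phase to the SMD (solvation model based on density) continuum model of acetonitrile at B3LYP-D3(BJ)/def2-SVP, in electronic energy, moves the barrier, counted from the separated molecules, by 0.2 kcal/mol, which counts as about the same. For the apolar one, going from the gas phase to the SMD (solvation model based on density) continuum model of toluene at B3LYP-D3(BJ)/def2-SVP, in electronic energy, moves the barrier, counted from the separated molecules, by 0.0 kcal/mol, which counts as about the same.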